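The bonds that have to change in `C[C:6]1=[CH:7][S:9][C@H:4]1C1OCCO1>>C/[C:6]([CH:7]=[S:9])=[CH:4]\C1OCCO1` are four: S9-C4 breaks, S9-C7 rises to a double bond, C6-C4 rises to a double bond and C7-C6 drops to a single bond. As drawn, from left to right, this step is a four-electron ring opening of a 2H-thiete.

In the reactant, C4, C6, C7 and S9 make up a ring of four atoms, and C7-C6 is the one double bond of that ring. The methyl group stands on C6, a hydrogen on C7, and C4 carries a hydrogen and a dioxolane ring. Cutting S9-C4 leaves an open chain in which S9 is bonded to C7 alone. At one end of that chain lies the carbon-sulfur double bond. At the other end, C4 carries the dioxolane ring. In the product as drawn, the methyl group and the dioxolane ring stand on the same side of C6-C4.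

The saddle point and the minima on both sides were optimised at B3LYP-D3(BJ)/def2-SVP. Each other level here is a single point on those geometries. How high is the saddle point? What does each of the other levels give for it? What follows is electronic energy at B3LYP-D3(BJ)/def2-SVP in the gas phase wherever nothing else is named, with each barrier counted from the reactant at its lowest located minimum.

Reaching the saddle point from `CC1=CS[C@H]1C1OCCO1` costs a 24.5 kcal/mol barrier in electronic energy above the reactant at its lowest located minimum at B3LYP-D3(BJ)/def2-SVP in the gas phase. Of the single points, the first in line yields a 30.1 kcal/mol barrier in electronic energy above the reactant at its lowest located minimum at M06-2X/6-31G(d)//B3LYP-D3(BJ)/def2-SVP in the gas phase. The next one uses the basis set of the geometry's own level and yields a 29.9 kcal/mol barrier in electronic energy above the reactant at its lowest located minimum at ωB97X-D/def2-SVP//B3LYP-D3(BJ)/def2-SVP in the gas phase. The last one yields a 29.8 kcal/mol barrier in electronic energy above the reactant at its lowest located minimum at ωB97X-D/6-311+G(d,p)//B3LYP-D3(BJ)/def2-SVP in the gas phase.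

Now the two ends of the step, the ring and the open chain. What lies between them at each level? The calculation places `C/C(C=S)=C\C1OCCO1` against the reactant with a reaction energy in electronic energy between the separate, relaxed molecules of the two sides at B3LYP-D3(BJ)/def2-SVP in the gas phase that comes to -4.7 kcal/mol. Next comes a reaction energy in electronic energy between the separate, relaxed molecules of the two sides at M06-2X/6-31G(d)//B3LYP-D3(BJ)/def2-SVP in the gas phase that comes to -1.4 kcal/mol. The third entry is a reaction energy in electronic energy between the separate, relaxed molecules of the two sides at ωB97X-D/def2-SVP//B3LYP-D3(BJ)/def2-SVP in the gas phase that comes to -0.3 kcal/mol. The fourth is a reaction energy in electronic energy between the separate, relaxed molecules of the two sides at ωB97X-D/6-311+G(d,p)//B3LYP-D3(BJ)/def2-SVP in the gas phase that comes to -0.3 kcal/mol.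

What separates each single-point barrier from the one at the geometry's own level? Going from B3LYP-D3(BJ)/def2-SVP to M06-2X/6-31G(d)//B3LYP-D3(BJ)/def2-SVP, in electronic energy in the gas phase, raises the barrier, counted from the reactant at its lowest located minimum, by 5.5 kcal/mol. For the second single point, going from B3LYP-D3(BJ)/def2-SVP to ωB97X-D/def2-SVP//B3LYP-D3(BJ)/def2-SVP, in electronic energy in the gas phase, raises the barrier, counted from the reactant at its lowest located minimum, by 5.4 kcal/mol. For the third, going from B3LYP-D3(BJ)/def2-SVP to ωB97X-D/6-311+G(d,p)//B3LYP-D3(BJ)/def2-SVP, in electronic energy in the gas phase, raises the barrier, counted from the reactant at its lowest located minimum, by 5.2 kcal/mol.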